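`O=C1CC[N+:6](=[CH2:7])[N-:1]1.Fc1ccccc1[C:5]#[CH:8]>>O=C1CC[N:6]2[CH2:7][C:5](c3ccccc3F)=[CH:8][N:1]12`

`O=C1CC[N+:6](=[CH2:7])[N-:1]1.Fc1c(F)c(F)c([C:5]#[CH:8])c(F)c1F>>O=C1CC[N:6]2[CH2:7][C:5](c3c(F)c(F)c(F)c(F)c3F)=[CH:8][N:1]12`

As drawn, from left to right, either reaction is a 1,3-dipolar cycloaddition of an azomethine imine to an alkyne.

Both reactions start from one and the same azomethine imine. Its five-membered ring holds N1, N6, two methylene carbons and a carbonyl carbon. The carbonyl carbon is bonded to N1, which carries the formal negative charge, while N6 carries the formal positive charge and a double bond to the exocyclic methylene carbon C7. The partner in each case is a terminal alkyne whose triple bond joins C5 and C8; C8 bears a hydrogen, and C5 bears an aryl ring.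

In both members two bonds form, C7-C5 and N1-C8, and no bond breaks outright. C7-N6 drops to a single bond, and C5-C8, triple in the alkyne, is a double bond in the product.

The one group that is changed is the aryl ring on C5, which is itself an atom of a forming bond. In the 2-fluorophenyl member the ring has one fluorine, on the ring carbon next to the one bonded to C5, and four ring hydrogens. In the pentafluorophenyl member all five free ring positions carry fluorine.

Each product is neutral and bicyclic: the original ring, with its carbonyl group, shares N1 and N6 with a new five-membered ring of N1, N6, C7, C5 and C8. In that ring C7 is a methylene carbon between N6 and C5, and C8 keeps its hydrogen and is bonded to N1.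

The numbers compared are electronic energies at B3LYP-D3(BJ)/def2-SVP; which barrier is the lower is said only for gaps over 1.0 kcal/mol; the two barriers have the same kind of zero: the separated molecules; the geometries come from the gas phase for both media.

In the gas phase one finds a barrier of 3.9 kcal/mol for the 2-fluorophenyl member and of 3.2 kcal/mol for the pentafluorophenyl member; the gap, 0.7 kcal/mol, is too close to call.

The barriers in a conductor-like polarizable continuum model of acetonitrile are 10.6 kcal/mol for the 2-fluorophenyl member and 9.2 kcal/mol for the pentafluorophenyl member; between the two lies a gap of 1.4 kcal/mol, the pentafluorophenyl member being the lower.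

Set against the gas phase, the conductor-like model of acetonitrile moves the 2-fluorophenyl member's barrier by +6.7 kcal/mol and the pentafluorophenyl member's by +6.0 kcal/mol: the gap (the pentafluorophenyl member's barrier less the 2-fluorophenyl member's) goes from -0.7 kcal/mol to -1.4 kcal/mol and so moves by 0.7 kcal/mol.

Across 150 counted pairs of 171 reactions in this class, the same change of medium moves a barrier by 3.3 kcal/mol in the median and a pair's gap by 0.6 kcal/mol, sizes without sign; eight of ten gaps move by 1.2 kcal/mol or less; where the gap is called in the gas phase, in 104 pairs, the order holds in the conductor-like model of acetonitrile in 83, turns in none and is too close to call in 21; this pair is one of those counted.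

Should a further pair of this class come up, the estimate of the gap in the conductor-like model of acetonitrile is the gap in the gas phase, to within 1.2 kcal/mol in eight cases of ten; against a gap's 0.6 kcal/mol, a barrier's own median move is 3.3 kcal/mol: twice as much or more; what is counted is what the change of medium does to a pair's gap, not the error of the continuum model.

The gap of this pair moves by 0.7 kcal/mol, which lies within the 1.2 kcal/mol that covers eight cases of ten; the order of the two is too close to call in the gas phase and called in the conductor-like model of acetonitrile, with the pentafluorophenyl member the lower.

How often such an estimate holds was counted on some computed cases of the class; for further cases it may hold less often.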